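`[N-:1]=[N+:8]=[N-:6].C[S+:2](C)[CH2:4]C1CC1`

Notes for later, one step, read from the drawing first. S2 carries a formal plus charge and three carbons: two methyl groups and the methylene carbon C4. C4 in turn carries a cyclopropyl group. That ring has three carbons as drawn, and it stands unchanged on the right-hand side. The other partner is a chain of three nitrogens, N1, N8 and N6, with a formal plus charge on the middle atom N8 and a formal minus charge on each end. Only N8 sits next to N1. The whole step as drawn: `[N-:1]=[N+:8]=[N-:6].C[S+:2](C)[CH2:4]C1CC1>>C1CC1[CH2:4][N:1]=[N+:8]=[N-:6].C[S:2]C`. As drawn, from left to right, this step is a bimolecular nucleophilic substitution at an onium salt by an anion.

Compare the two sides. On the right N1 is bonded to C4, the ring is still on C4, and S2 has kept its two methyl groups in the neutral `C[S:2]C`. So N1-C4 forms and C4-S2 breaks. C4 is the one atom that appears in both changing bonds. N1 has lost its formal minus charge on the right, and S2 its formal plus charge, while N8 and N6 keep theirs. What stays open is how the path runs between these two drawings: where the transition state lies, and whether the two bonds change together or one after the other.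

Conventions for everything below: unless something else is named, an energy here is an electronic energy at B3LYP-D3(BJ)/ma-def2-SVP (with p functions on hydrogen) in a conductor-like polarizable continuum model of acetonitrile and a barrier is counted from the complex of the two partners; the geometries were optimised in that medium too. Also, by bond order is meant the Wiberg bond order in the IAO basis.

C4 is where to look, with its bonds to N1 and S2. Once 27% of the stretch of the path in which the bonds change lies behind, the electronic energy at B3LYP-D3(BJ)/ma-def2-SVP (with p functions on hydrogen) in a conductor-like polarizable continuum model of acetonitrile has come to 16.7 kcal/mol above the complex of the two partners; N1-C4 measures 2.53 Å (bond order 0.10), C4-S2 measures 2.28 Å (0.62).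

Where does the transition state lie? The transition state is reached at 47% of the stretch of the path in which the bonds change. How high does the path stand there? The calculation gives a barrier that comes to 19.6 kcal/mol in electronic energy above the complex of the two partners at B3LYP-D3(BJ)/ma-def2-SVP (with p functions on hydrogen) in a conductor-like polarizable continuum model of acetonitrile. Beside it stands a barrier that comes to 25.4 kcal/mol in electronic energy above the complex of the two partners at ωB97M-V/def2-TZVP//B3LYP-D3(BJ)/ma-def2-SVP (with p functions on hydrogen) in a conductor-like polarizable continuum model of acetonitrile. Is that transition state early, central or late? Early or late is judged here by the bond orders: on average the two forming and breaking bonds have come 43% of their way at the transition state (early under 40%, late over 60%), which makes it central; the place on the way, in per cent of the stretch, is a second measure. Which of the two bonds has come further at that point? At the transition state, C4-S2 is further along than N1-C4.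

Do N1-C4 and C4-S2 change together or one after the other? Along the path C4-S2 changes before N1-C4. C4-S2 has made half of its change by 39% of the stretch of the path in which the bonds change, and N1-C4 has made half of its change by 67% of that stretch. The path has a single stage.

Now C4 once more, and its bonds to N1 and S2. Once 96% of the stretch of the path in which the bonds change lies behind, the electronic energy at B3LYP-D3(BJ)/ma-def2-SVP (with p functions on hydrogen) in a conductor-like polarizable continuum model of acetonitrile has come to 0.7 kcal/mol above the complex of the two partners; N1-C4 measures 1.64 Å (bond order 0.82), C4-S2 measures 2.97 Å (0.03). The point at 96% of that stretch is not the path's end: its energy stands 10.8 kcal/mol above the minimum at the product end of the path. The step carries a -10.1 kcal/mol reaction energy in electronic energy between the minima at the two ends of the path at B3LYP-D3(BJ)/ma-def2-SVP (with p functions on hydrogen) in a conductor-like polarizable continuum model of acetonitrile.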